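Notes to self on one step, drawn as `Br[Si:3]Br.C[SiH3:4]>>C[SiH2:4][SiH:3](Br)Br`.

Seeing these structures the forecaster pictured Si3 as a divalent silicon with a filled lone pair and an empty orbital. As drawn, from left to right, this step is an insertion of a silylene into the Si-H bond of a hydrosilane. The silylene in this step bears a hetero atom on its silicon. For the bookkeeping, partner A is `Br[Si:3]Br`, which bears Si3, and partner B is `C[SiH3:4]`, which bears H4 and Si4.

Reading the drawing: Si3 carries two bromines, and Si4 carries the methyl group, H4 and two further hydrogens. In the product Si3 holds both bromines, the former H4 and Si4. So Si3-Si4 and Si3-H4 form and Si4-H4 breaks.

The forecaster reasoned that the empty orbital of Si3 would accept electrons from the Si4-H4 bond and that H4 would begin to bridge the two silicon atoms. It inferred that the lone pair of Si3 would then turn toward Si4 and that H4 would be handed over. The bromines were the main concern. The forecaster argued that their lone pairs would donate into the empty orbital of Si3. It concluded that this silylene would be a poorer acceptor and a poorer donor than one bearing hydrogens. A genuine activation should therefore be needed, counted from the weakly bound complex. The forecaster judged that the methyl group would make the hydrogen on Si4 slightly more hydridic and would help a little. For the geometry, a deactivated silylene should give a transition state past the very early one of unsubstituted silylenes. The forecaster expected Si4-H4 to be stretched beyond its normal length. It expected Si3-Si4 to be still longer than a finished bond but within bonding range. The forecaster concluded that the transition state would be central.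

Now the calculation, energies first. A note for later: barriers are counted from the complex of the two partners; unless something else is named they are given in electronic energy, in the gas phase, at ωB97M-V/def2-TZVP//B3LYP-D3(BJ)/def2-SVP. Here is how the methods compare on the same structures. With the saddle point and the minima on both sides kept as optimised at B3LYP-D3(BJ)/def2-SVP, the barrier in electronic energy above the complex of the two partners in the gas phase comes to 22.0 kcal/mol at B3LYP-D3(BJ)/def2-SVP, 16.2 kcal/mol at PBE0-D3(BJ)/def2-SVP, 18.1 kcal/mol at ωB97X-D/def2-SVP, 15.9 kcal/mol at ωB97X-D/def2-TZVP and 18.3 kcal/mol at ωB97M-V/def2-TZVP. The blind forecast of 12.0 kcal/mol for the barrier in electronic energy above the complex of the two partners at ωB97M-V/def2-TZVP//B3LYP-D3(BJ)/def2-SVP in the gas phase was 6.3 kcal/mol too low. Past the saddle point comes a reaction energy of -28.2 kcal/mol in electronic energy between the minima at the two ends of the path at ωB97M-V/def2-TZVP//B3LYP-D3(BJ)/def2-SVP in the gas phase.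

Next question: who pays for the climb? The electronic distortion energy of partner B at B3LYP-D3(BJ)/def2-SVP in the gas phase, 28.7 kcal/mol, is larger than that of partner A, 0.9 kcal/mol. Against that stands an electronic interaction energy of -14.4 kcal/mol between the two distorted partners at the transition state at B3LYP-D3(BJ)/def2-SVP in the gas phase.

Then the orbitals of the two partners. Two levels to note are the HOMO of partner B at -8.9 eV at B3LYP-D3(BJ)/def2-SVP and the LUMO of partner A at -3.2 eV at B3LYP-D3(BJ)/def2-SVP. On the two pairings, the gap from the HOMO of partner A to the LUMO of partner B at B3LYP-D3(BJ)/def2-SVP, 8.3 eV, is larger than the gap from the HOMO of partner B to the LUMO of partner A at B3LYP-D3(BJ)/def2-SVP, 5.7 eV.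

Charge comes next, and one convention has to be fixed for it. Charges are IAO charges and bond orders are Wiberg bond orders in the IAO basis, at B3LYP-D3(BJ)/def2-SVP. Across the partners, partner A has taken up 0.17 e of charge at the transition state, and partner B has given up 0.17 e of charge at the transition state. On the silylene silicon the calculation has Si3 with a charge of 0.38 e at the reactant end of the path and Si3 with a charge of 0.29 e at the transition state.

On to the saddle point itself, which has a single imaginary frequency of 411i cm-1. As for what moves in that mode, of the stretching of the three forming and breaking bonds in the imaginary mode, Si4-H4 makes up 75%. The breaking bond goes from Si4-H4 at 1.53 Å at the reactant end of the path to Si4-H4 at 1.81 Å at the transition state. The forecast of 1.62 Å for Si4-H4 was 0.19 Å too short.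

Between the two silicon atoms the optimised structures have Si3-Si4 at 2.34 Å at the product end of the path and Si3-Si4 at 2.40 Å at the transition state. The forecast of 2.70 Å for Si3-Si4 was 0.30 Å too long.

The hydrogen's new contact stands at Si3-H4 at 1.66 Å, with Si3-H4 at 1.49 Å at the product end of the path as its end point.

How far have the bonds come? The saddle point has Si3-Si4 with a bond order of 0.64 at the transition state, Si3-H4 with a bond order of 0.64 and Si4-H4 with a bond order of 0.30. On average the three forming and breaking bonds stand at 63% of their change in bond order. Si3-H4 and Si4-H4 are about equally far along at the transition state. The calculation also has a synchronicity of 0.98 at the transition state, and along the path the bonds change in one stage. As to where the saddle point stands on the path, the blind forecast that the transition state would be central does not hold: this is a late transition state.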